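What sits on the reacting atoms? Here is the step as drawn: `COC(=O)[N:4]=[N+:6]=[N-:7].C[C:2](Oc1ccccc1)=[CH2:1]>>COC(=O)[N:4]1[N:6]=[N:7][C@:2](C)(Oc2ccccc2)[CH2:1]1`. N4 carries a methoxycarbonyl group and is joined to N6, which bears the formal plus charge; N7, at the end of the chain, bears the formal minus charge. On the other molecule, C2 carries a methyl group and a phenoxy group, and C1 is a methylene end with nothing on it but hydrogens. The step drawn here, read from left to right, is a 1,3-dipolar cycloaddition of an azide to an alkene. Two bonds must form, N4-C1 and N7-C2. C1-C2 drops to a single bond, and so does N4-N6. At the saddle point the reacting atoms form a ring of five atoms.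

Before any number can be trusted, a sceptic has to ask where the structures come from. The saddle point and the minima on both sides were optimised at B3LYP-D3(BJ)/def2-SVP, and every other level here is a single point on those geometries. That leaves three things to be known. How much does the barrier depend on the level? How high is it at each level? And where does the product side lie against the reactant side?

Here the level is B3LYP-D3(BJ)/def2-SVP in the gas phase, energies are told in electronic energy and a barrier is measured from the separated molecules, save where something else is named.

What does a new basis set do, with the rest of the level kept? In electronic energy in the gas phase, the change from B3LYP-D3(BJ)/def2-SVP to B3LYP-D3(BJ)/def2-TZVP//B3LYP-D3(BJ)/def2-SVP raises the barrier, counted from the separated molecules, by 5.2 kcal/mol. The next thing to test is another functional on that same basis set. In electronic energy in the gas phase, the change from B3LYP-D3(BJ)/def2-SVP to PBE0-D3(BJ)/def2-TZVP//B3LYP-D3(BJ)/def2-SVP raises the barrier, counted from the separated molecules, by 5.5 kcal/mol. Then comes a third functional, back on the basis set of the geometry. In electronic energy in the gas phase, the change from B3LYP-D3(BJ)/def2-SVP to ωB97X-D/def2-SVP//B3LYP-D3(BJ)/def2-SVP raises the barrier, counted from the separated molecules, by 5.5 kcal/mol. One change remains to be checked: that third functional with yet another basis set. In electronic energy in the gas phase, the change from B3LYP-D3(BJ)/def2-SVP to ωB97X-D/6-311+G(d,p)//B3LYP-D3(BJ)/def2-SVP raises the barrier, counted from the separated molecules, by 6.9 kcal/mol.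

Shifts alone leave open what the barriers themselves are. The reference for all four shifts is a barrier of 15.6 kcal/mol above the separated molecules, in electronic energy at B3LYP-D3(BJ)/def2-SVP in the gas phase. The first single point brings a barrier of 20.8 kcal/mol above the separated molecules, in electronic energy at B3LYP-D3(BJ)/def2-TZVP//B3LYP-D3(BJ)/def2-SVP in the gas phase. The second brings a barrier of 21.1 kcal/mol above the separated molecules, in electronic energy at PBE0-D3(BJ)/def2-TZVP//B3LYP-D3(BJ)/def2-SVP in the gas phase. The third brings a barrier of 21.1 kcal/mol above the separated molecules, in electronic energy at ωB97X-D/def2-SVP//B3LYP-D3(BJ)/def2-SVP in the gas phase. The fourth brings a barrier of 22.5 kcal/mol above the separated molecules, in electronic energy at ωB97X-D/6-311+G(d,p)//B3LYP-D3(BJ)/def2-SVP in the gas phase.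

Now the other end of the step: what separates the product from the two reactants? The optimised structures have a -28.3 kcal/mol reaction energy between the separate, relaxed molecules of the two sides, in electronic energy at B3LYP-D3(BJ)/def2-SVP in the gas phase. The first single point brings a -20.9 kcal/mol reaction energy between the separate, relaxed molecules of the two sides, in electronic energy at B3LYP-D3(BJ)/def2-TZVP//B3LYP-D3(BJ)/def2-SVP in the gas phase. The second brings a -29.7 kcal/mol reaction energy between the separate, relaxed molecules of the two sides, in electronic energy at PBE0-D3(BJ)/def2-TZVP//B3LYP-D3(BJ)/def2-SVP in the gas phase. The third brings a -34.3 kcal/mol reaction energy between the separate, relaxed molecules of the two sides, in electronic energy at ωB97X-D/def2-SVP//B3LYP-D3(BJ)/def2-SVP in the gas phase. The fourth brings a -30.6 kcal/mol reaction energy between the separate, relaxed molecules of the two sides, in electronic energy at ωB97X-D/6-311+G(d,p)//B3LYP-D3(BJ)/def2-SVP in the gas phase.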